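`FC(F)(F)[C:6]#[N+:9][O-:5].CO/[CH:3]=[CH:2]\C`

Let us draw the ring in which the bonds change: C6, N9, O5, C3 and C2, five atoms that close up at the transition state. Three of them come from `[O-:5][N+:9]#[C:6]C(F)(F)F`, where C6 carries the trifluoromethyl group, N9 bears the formal positive charge and O5 the negative one. The other two are the alkene carbons of `C/[CH:2]=[CH:3]\OC`, with the methoxy group on C3 and a methyl group on C2. The product we write as `CO[C@@H:3]1[O:5][N:9]=[C:6](C(F)(F)F)[C@@H:2]1C`. Reading off the drawings, C6-C2 forms and O5-C3 forms. The triple bond C6-N9 drops to a double bond, and C2-C3 drops to a single bond.

Now, if somebody asks us for the barrier of this step, which number do we hand over? How does it move when we change the kind of energy, and how when we change the level on the same geometries? We fix a convention before anything else: barriers are counted from the separated molecules; unless something else is named they are given in electronic energy, in the gas phase, at ωB97M-V/def2-TZVP//B3LYP-D3(BJ)/def2-SVP.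

On that footing the saddle point stands at a barrier of 8.1 kcal/mol in electronic energy above the separated molecules at ωB97M-V/def2-TZVP//B3LYP-D3(BJ)/def2-SVP in the gas phase. We walk up the ladder of energy kinds from there. With the vibrational ground state included, we write down a barrier of 9.0 kcal/mol in electronic energy with zero-point energy above the separated molecules at ωB97M-V/def2-TZVP//B3LYP-D3(BJ)/def2-SVP in the gas phase. The thermal step comes next, and the board now shows a barrier of 8.5 kcal/mol in enthalpy above the separated molecules at ωB97M-V/def2-TZVP//B3LYP-D3(BJ)/def2-SVP in the gas phase. Then comes the step that two molecules joining into one make us ask about: going from electronic energy to free energy (harmonic, 1 atm) at B3LYP-D3(BJ)/def2-SVP in the gas phase raises the barrier, counted from the separated molecules, by 14.7 kcal/mol. On our reference footing this appears as a barrier of 22.8 kcal/mol in free energy (harmonic, 1 atm) above the separated molecules at ωB97M-V/def2-TZVP//B3LYP-D3(BJ)/def2-SVP in the gas phase. Treating the soft vibrations differently, we obtain a barrier of 22.6 kcal/mol in free energy (low modes after Grimme, 1 atm) above the separated molecules at ωB97M-V/def2-TZVP//B3LYP-D3(BJ)/def2-SVP in the gas phase.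

One convention remains, the standard state. For a free energy meant for a dissolved species, the standard state is a fixed reference concentration of one mole per litre assigned to every species, in place of the reference pressure of an ideal gas.

Before we apply it, let us look sideways at the level of theory, keeping the geometries as they are. Side by side, the barrier in electronic energy above the separated molecules in the gas phase, always with the saddle point and the minima on both sides as optimised at B3LYP-D3(BJ)/def2-SVP, comes to 1.9 kcal/mol at B3LYP-D3(BJ)/def2-SVP, 0.2 kcal/mol at B3LYP-D3(BJ)/6-31G(d), 5.0 kcal/mol at B3LYP-D3(BJ)/def2-TZVP and 8.1 kcal/mol at ωB97M-V/def2-TZVP. Seen as differences, set against B3LYP-D3(BJ)/def2-SVP, B3LYP-D3(BJ)/6-31G(d)//B3LYP-D3(BJ)/def2-SVP lowers the barrier, counted from the separated molecules, by 1.8 kcal/mol, both in electronic energy in the gas phase. In the other direction, set against B3LYP-D3(BJ)/def2-SVP, B3LYP-D3(BJ)/def2-TZVP//B3LYP-D3(BJ)/def2-SVP raises the barrier, counted from the separated molecules, by 3.1 kcal/mol, both in electronic energy in the gas phase.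

Back to the standard state, with the harmonic treatment: the number we write at the bottom of the board is a barrier of 20.9 kcal/mol in free energy (harmonic, 1 M) above the separated molecules at ωB97M-V/def2-TZVP//B3LYP-D3(BJ)/def2-SVP in the gas phase.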